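Bonds to break in `COC(OC)[C:2]1=[CH:6][C@@H:9](C)[N:5]=[N:4][CH2:8]1>>COC(OC)[C:2](/[CH:6]=[CH:9]/C)=[CH2:8].[N:5]#[N:4]`: C9-N5 and C8-N4, two in all; what gets made are multiple bonds between atoms already joined. The step drawn here, read from left to right, is a retro-Diels-Alder loss of dinitrogen from a 3,6-dihydropyridazine to a diene. The reactant is a six-membered ring running C2, C6, C9, N5, N4, C8 and back to C2, with C6-C2 and N4-N5 drawn as its two double bonds. C2 carries the dimethyl acetal carbon, which bears one hydrogen and two methoxy groups. C6 has one hydrogen. C9 is a stereocentre with one hydrogen and a methyl group. C8 is a methylene carbon between N4 and C2. With both carbon-nitrogen bonds gone, N4 and N5 leave as dinitrogen, and N4-N5 rises to a triple bond. The other product is an open-chain diene. C2-C8 rises to a double bond, with C8 as a methylene end. C9-C6 rises to a double bond, with the methyl group on C9 and C2 drawn trans across it. C6-C2 drops to a single bond, linking the two double bonds of the diene. C9 is no stereocentre in the diene. The geometries are those optimised in the gas phase, and a solvent model enters by single-point energies on them; every barrier here is an electronic energy at B3LYP-D3(BJ)/def2-SVP; a barrier is counted from the reactant at its lowest located minimum. This step's barrier is 8.4 kcal/mol in the gas phase and 11.1 kcal/mol in a conductor-like polarizable continuum model of acetonitrile, a shift of +2.7 kcal/mol with the change of medium. With 345 steps of this class counted, the median of the shifts is +1.9 kcal/mol, and +0.8 kcal/mol to +2.3 kcal/mol is the span of eight in ten; this step, itself counted, lies above that span. Turning to a further step of this class, the estimate of the barrier in the conductor-like model of acetonitrile is the value in the gas phase plus 1.9 kcal/mol, in most cases within 1.1 kcal/mol, the farthest that the span runs from its median; no error of a continuum model is in that margin, only the spread of the shift; the margin of this class is larger than half of its median shift (1.1 kcal/mol against 1.9 kcal/mol): in eight of ten counted steps the barrier shifts the same way, by +0.8 kcal/mol at one end and +2.3 kcal/mol at the other. Worked through for this step, 8.4 kcal/mol plus 1.9 kcal/mol equals 10.3 kcal/mol; the calculation in the conductor-like model of acetonitrile gives 11.1 kcal/mol, and that leaves 0.8 kcal/mol, inside the margin; with nothing added the gap would be 2.7 kcal/mol; a step past the span's end nearer the median may still be inside the margin, which goes by the longer side.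

How often such an estimate holds was counted on some computed cases of the class; for further cases it may hold less often.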